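Student: when `C=CN` and `N/C=C\O` join to give `C=C[C@H](O)C(N)N`, which bond moves at which point, and how high is the climb?

Start with what the drawings show. With labels the step is `C=[CH:8][NH2:3].N/[CH:7]=[CH:9]\O>>C=[CH:8][C@H:9](O)[CH:7](N)[NH2:3]`. In the vinylamine, C8 carries the amino nitrogen N3 and is doubly bonded to a terminal methylene carbon, a double bond that is still drawn in the product. In the other partner, C7 carries an amino group and C9 carries a hydroxyl group, and the two carbons are joined by a double bond. Two bonds form, C9-C8 and C7-N3. One bond breaks, N3-C8. The bond C9-C7 drops to a single bond. The reacting atoms C8, C9, C7 and N3 make up a ring of four atoms at the transition state, so the amino group is handed from C8 to C7 while C8 takes up C9.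

What would one expect from the structures alone? A forecaster who saw no number reasoned that a four-centre exchange of this kind should avoid moving all its bonds at once. It reasoned that the amino group on C7 would push electron density toward C9, so that C9 should reach for C8 at the outset. The forecaster pictured the nitrogen swinging over to C7 only afterwards, so that the path would fall into two stages with a single transition state. The forecaster thought that so much bond reorganisation should cost a high barrier, and it expected the transition state to be central.

Now walk along the path. Two conventions are needed: what follows is electronic energy at B3LYP-D3(BJ)/def2-SVP in the gas phase wherever nothing else is named, with each barrier counted from the complex of the two partners, and bond orders are Wiberg bond orders in the IAO basis.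

Look at the three changing bonds at the start of the stretch, and at the energy already spent there: 1% into the stretch of the path in which the bonds change, the electronic energy at B3LYP-D3(BJ)/def2-SVP in the gas phase stands at 20.4 kcal/mol above the complex of the two partners; C9-C8 is 2.47 Å long (bond order 0.05), C7-N3 is 2.62 Å long (0.02), N3-C8 is 1.43 Å long (1.04).

The next thing to look at is the top of the climb, with the same three bonds in view. The transition state comes at 59% of the stretch of the path in which the bonds change. There the four-membered arrangement looks like this: 59% into the stretch of the path in which the bonds change, the electronic energy at B3LYP-D3(BJ)/def2-SVP in the gas phase stands at 61.7 kcal/mol above the complex of the two partners; C9-C8 is 1.60 Å long (bond order 0.85), C7-N3 is 1.96 Å long (0.48), N3-C8 is 1.57 Å long (0.80).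

Which of the two bonds at C8 is further on at that point? In the calculation, at the transition state, C9-C8 is further along than N3-C8. The carbon-carbon bond can also be located on the path itself: C9-C8 is half changed at 30% of the stretch of the path in which the bonds change. For the bond to nitrogen that is given up, N3-C8 is half changed at 70% of that stretch.

With that, the forecast can be checked item by item. On the sequence at C8, the blind forecast that C9-C8 would change before N3-C8 along the path holds: along the path N3-C8 lags behind C9-C8. The forecast that the path would run in two stages does not hold: along the path the bonds change in one stage. As for where the top lies, the forecast that the transition state would be central holds: judged by how far the bond changes have come, the transition state is central.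

That leaves your question about the height. The path's own top corresponds to a barrier of 61.7 kcal/mol in electronic energy above the complex of the two partners at B3LYP-D3(BJ)/def2-SVP in the gas phase. A single-point energy on the same geometries yields a barrier of 62.8 kcal/mol in electronic energy above the complex of the two partners at ωB97M-V/def2-TZVP//B3LYP-D3(BJ)/def2-SVP in the gas phase. Concerning the height, the blind forecast of 45.0 kcal/mol for the barrier in electronic energy above the complex of the two partners at B3LYP-D3(BJ)/def2-SVP in the gas phase lies 16.7 kcal/mol under the calculated value.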